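How far along its path does the saddle point of the step `C[CH:8]=[N+:7]=[N-:1].CC[C:3]#[C:6]C(=O)OC>>CC[C:3]1=[C:6](C(=O)OC)[C@@H:8](C)[N:7]=[N:1]1` lie, and where does that place the step among its like?

Two bonds have to be made, C8-C6 and N1-C3, and no bond has to be broken outright. In the drawing, two bonds change in order. C8-N7 drops to a single bond, and C6-C3 drops from a triple bond to a double bond. N7-N1 is drawn as a double bond on both sides of the arrow.

The step drawn here, read from left to right, is a 1,3-dipolar cycloaddition of a diazo compound to an alkyne.

The diazo compound `C[CH:8]=[N+:7]=[N-:1]` brings the chain C8, N7, N1. In the drawing N7 carries the formal positive charge and N1 the formal negative charge. C8 bears a methyl group and one hydrogen, and neither nitrogen bears any further group. The alkyne `CC[C:3]#[C:6]C(=O)OC` brings the triple bond between C3 and C6. C3 bears an ethyl group. C6 bears a methyl ester group, joined through its carbonyl carbon, so the two alkyne carbons carry different groups. The drawn step joins C8, the carbon with the methyl group, to C6, the carbon with the ester group. It joins the terminal nitrogen N1 to C3, the carbon with the ethyl group.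

The product `CC[C:3]1=[C:6](C(=O)OC)[C@@H:8](C)[N:7]=[N:1]1` is a closed ring, and going round it one meets C3, C6, C8, N7 and N1. In this ring C3 and C6 are joined by a double bond, and so are N7 and N1. C8 is joined by single bonds to C6 and N7, and N1 is joined by a single bond to C3. The formal charges of the diazo compound are gone, and every atom of the product is drawn neutral. C8 keeps its methyl group and its hydrogen and is drawn as a stereocentre. The ethyl group stays on C3 and the ester group stays on C6, so both groups now sit on the carbons of the ring's carbon-carbon double bond.

At the saddle point the reacting atoms C8, N7, N1, C3 and C6 form a ring of five atoms. C8-C6 and N1-C3 both form in the same step, and the question comes down to how far these two bonds have come at that point.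

At B3LYP-D3(BJ)/def2-SVP in the gas phase: electronic energies, counted from the complex of the two partners; a bond's progress is the share made of its change in Wiberg bond order between the path's two ends. The step has a barrier of 13.1 kcal/mol and a reaction energy of -54.4 kcal/mol. The saddle point has C8-C6 at 2.27 Å (bond order 0.26) and N1-C3 at 2.41 Å (bond order 0.21). The 233 steps of its class, computed alike, have a median of 27% for how far the two forming bonds have come at the saddle point, and eight of ten lie between 23% and 30%; here it is 23% on the mean: this step lies at the lower edge of that span, within a point of its end. Cut in two at their median reaction energy, -44.0 kcal/mol, these steps part so: the more downhill half has its saddle points at a median of 25%, the other half at 28%: in this class the bonds have come less far at the saddle points of the more downhill steps; this step is of the more downhill half. Three classes, computed alike and ordered by their median reaction energies, each with that median and, behind it, the median of how far the bonds have come at its saddle points: this step's class, 233 steps: -44.0 kcal/mol, 27%; a 1,3-dipolar cycloaddition of a sulfine (a thiocarbonyl oxide) to an alkene, 299 steps: -30.6 kcal/mol, 37%; a cheletropic loss of sulfur dioxide from a 3-sulfolene to a diene, 408 steps: +1.1 kcal/mol, 54%. A next step of this step's class has 4 points to allow for around the class's median: eight of ten or more of its steps keep within that; less far the more downhill that next step is. At the more reliable ωB97M-V/def2-TZVP the median reaction energy for the 1,3-dipolar cycloaddition of a sulfine to an alkene would be about -27 kcal/mol in place of -30.6 kcal/mol. At ωB97M-V/def2-TZVP the median reaction energy for the cheletropic loss of sulfur dioxide from a 3-sulfolene to a diene would be about +14 kcal/mol in place of +1.1 kcal/mol.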